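`[RhH2+:1]<-1<-2(<-[P:3](C)(c3c([P:8]1(C)C)cccc3)C)(<-[CH:4]([C@@]1(O[C@H]([C@H](F)[C@@H]1O)c1n3c(c(ncn3)N)cc1)C[OH:5])=[CH2:6]2)<-[OH:2]C>>[RhH+:1]<-1(<-[OH:2]C)(<-[P:8](C)(c2c(cccc2)[P:3]1(C)C)C)[C@H:4]([CH3:6])[C@]1([C@H]([C@@H](F)[C@@H](O1)c1n2ncnc(c2cc1)N)O)C[OH:5]`

C6-H1 forms while Rh1-H1 and Rh1-C6 turn into an agostic contact. In kind, the step is an insertion of an alkene into one rhodium-hydrogen bond of a cationic dihydride. In the starting complex Rh1 holds bis(dimethylphosphino)benzene and methanol. Both geometries and energies stem from OrbMol v2 (a neural network potential). P3 and P8 close a five-membered chelate ring with Rh1 through the benzene ring. The alkene C4-C6 is a vinyl group on a quaternary carbon of a five-membered oxygen ring, and that carbon also bears the hydroxymethyl arm ending in O5. Further round the ring sit a fluorine, a hydroxyl group and a fused bicyclic aromatic amine. The system bears one positive charge in all, with no counterion. One arrangement of the ligands was computed. The alkene starts lined up with the bond from Rh1 to H1, so no turn is in the barrier.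

The forecaster, who had the structures, the kind of step and a remark on the starting form and no number, judged that H1 stood beside C6, that little reorganisation was needed, and that hydride transfer to a bound alkene on such a cation ran very easily. The forecaster also took the phosphine to weaken the bond from Rh1 to H1 further. Some cost was added for the regiochemistry, as H1 went to the open terminal C6 and left Rh1 on C4, a crowded secondary alkyl beside the quaternary ring carbon, whose bulk pressed on the phosphine methyl groups. Trading a metal-hydride bond and an alkene pi bond for a carbon-hydrogen bond and a stronger metal-carbon bond looked downhill to the forecaster, yet the unsaturated product, only partly rescued by an agostic contact or by O5 reaching the metal, held the exotherm to a moderate size. A low barrier on a downhill step led the forecaster to an early saddle point, with the bond from Rh1 to H1 stretched only modestly.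

OrbMol v2 imitates ωB97M-V/def2-TZVPD; a small network taught at that level on like steps corrected its electronic energies. Zero-point energy is missing from the electronic energies, and a hydrogen moves in this step. Numbers mean gas-phase electronic energy, counted from the starting form. The insertion has a 4.3 kcal/mol barrier. A single starting conformer underlies the barrier. For the barrier the forecast was 6.0 kcal/mol, 1.7 kcal/mol too high. The step ends 1.6 kcal/mol below its start, and the alkyl faces an activation barrier of 5.9 kcal/mol for the way back. For end minus start the forecast was -9.0 kcal/mol, 7.4 kcal/mol too low.

Rh1-H1 goes from 1.58 Å through 1.63 Å at the top of the barrier to 1.87 Å. The guess for Rh1-H1 at the transition state, 1.68 Å, turned out 0.05 Å too long. In the starting form Rh1-C6 is 2.26 Å, at the top of the barrier 2.24 Å, in the final form 2.34 Å. At the top of the barrier C4-C6 reads 1.42 Å; it is 1.38 Å in the starting form and 1.50 Å in the final form. Rh1-C4 is 2.16 Å at the top of the barrier and 2.07 Å in the final form. Rh1-P3 moves from 2.36 Å in the starting form to 2.31 Å at the top of the barrier and to 2.22 Å in the final form. At the top of the barrier Rh1-P8 is 2.29 Å; it is 2.25 Å in the starting form and 2.34 Å in the final form. The saddle-point length of C6-H1 is left out, as the method fixes it less well. In the final form C6-H1 is 1.18 Å. At the end H1 and C6 are held by Rh1 in an agostic contact, which the drawing omits. H2···O5 keeps the value 1.6 Å from start to end.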